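On seeing `[H]/N=[CH:3]/[C:6](N)=[C:8](C)C` beside `C[CH:8](C)[C:6](N)=[C:3]=N`, the forecaster thought of a hydrogen that leaves one end of a three-carbon chain and lands on the other end. The drawn structures show what has to happen. H3 sits on the imine carbon C3. C3 is bonded to C6, which bears the amino group, and C6 is doubly bonded to C8, which bears two methyl groups. C3-H3 breaks and C8-H3 forms. In the product C8 is a saturated carbon, and C3 stands between two double bonds, one to nitrogen and one to C6. The reacting atoms C3, C6, C8 and H3 make a ring of four atoms at the transition state.

The forecaster reasoned that a hydrogen bridging the two ends of such a chain would overlap poorly with both carbons at once, since it has only one orbital to offer. It reasoned that the barrier should therefore be very high. The forecaster thought that the amino group and the imine nitrogen might polarise the chain and soften the barrier somewhat, but it held that they would not alter the basic picture. On the geometry, the forecaster pictured the hydrogen roughly midway between the two carbons, and both partial bonds were expected to be clearly stretched beyond an ordinary bond from carbon to hydrogen. The forecaster expected the bond to C3 to be the shorter of the two because of the two methyl groups on C8. The position of the transition state was guessed to be central.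

The geometry comes up for inspection at this point. At the ends of the path the calculation gives C3-H3 measuring 1.10 Å at the reactant end of the path and C8-H3 measuring 1.10 Å at the product end of the path. At the saddle point it gives 1.49 Å for C8-H3 and 1.44 Å for C3-H3 at the transition state. The motion across the saddle point belongs to a single imaginary frequency of 1638i cm-1, and within that mode C8-H3 makes up 52% of the stretching of the two forming and breaking bonds in the imaginary mode.

How far have the bonds changed there? A convention is needed for that question: by bond order is meant the Wiberg bond order in the IAO basis, by charge the IAO charge. The calculation gives C3-H3 with a bond order of 0.45 at the transition state and C8-H3 with a bond order of 0.42. The carbon chain is described by C6-C3 with a bond order of 1.37 and C6-C8 with a bond order of 1.19. As a summary of the two bonds to hydrogen, on average the two forming and breaking bonds stand at 48% of their change in bond order. On the course of the path, along the path the bonds change in one stage, and along the path C3-H3 and C8-H3 change together. The migrating hydrogen carries 0.10 e on H3 at the reactant end of the path and 0.08 e on H3 at the transition state.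

The energies need a convention of their own: barriers are counted from the minimum at the reactant end of the path; unless something else is named they are given in electronic energy, in the gas phase, at B3LYP-D3(BJ)/def2-SVP. For the hydrogen shift the calculation gives a barrier of 71.8 kcal/mol in electronic energy above the minimum at the reactant end of the path at B3LYP-D3(BJ)/def2-SVP in the gas phase. Between the two minima it gives a reaction energy of 18.7 kcal/mol in electronic energy between the minima at the two ends of the path at B3LYP-D3(BJ)/def2-SVP in the gas phase.

The guesses can now be taken item by item. On the height of the climb, the blind forecast of 70.0 kcal/mol for the barrier in electronic energy above the minimum at the reactant end of the path at B3LYP-D3(BJ)/def2-SVP in the gas phase came out 1.8 kcal/mol too low, which counts as a hit. On the bond that forms, the blind forecast of 1.45 Å for C8-H3 at the transition state came out 0.04 Å too short, which counts as a hit. On the bond that breaks, the forecast of 1.40 Å for C3-H3 came out 0.04 Å too short, which counts as a hit. On the place of the saddle point along the path, the blind forecast that the transition state would be central holds: the saddle point is central.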